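I start with the drawing. The reaction is `CCOC(=O)c1ccc[c:9]([N+:1]#[C-:3])c1>>CCOC(=O)c1ccc[c:9]([C:3]#[N:1])c1`. C9 is a carbon of a six-membered ring, and it carries N1. N1 is triply bonded to C3, the terminal atom. N1 bears a formal plus charge and C3 a formal minus charge. The ethyl ester group stands on the same ring, and one ring carbon lies between C9 and the ring carbon that bears it.

The step drawn here, read from left to right, is a rearrangement of an isocyanide to a nitrile.

Now the bonds. On the right, C3 sits on the ring and N1 is the terminal atom. C9-C3 forms. C9-N1 breaks. That is all the drawing asks for, and the triple bond between the two atoms is there on both sides.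

I take the saddle point and the minima on both sides as optimised at B3LYP-D3(BJ)/def2-SVP. Every other level is a single point on those geometries. So I have three questions. How high is the barrier at each level? What is the reaction energy at each level? Which way does each shift go, and by how much?

I begin at the geometry's own level. Barriers are counted from the reactant at its lowest located minimum; unless something else is named they are given in electronic energy, in the gas phase, at B3LYP-D3(BJ)/def2-SVP. The calculation arrives at a barrier of 42.2 kcal/mol in electronic energy above the reactant at its lowest located minimum at B3LYP-D3(BJ)/def2-SVP in the gas phase. For the two sides of the drawing I note a -19.2 kcal/mol reaction energy in electronic energy between the separate, relaxed molecules of the two sides at B3LYP-D3(BJ)/def2-SVP in the gas phase.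

I go to the triple-zeta basis next. The step now stands at a barrier of 39.4 kcal/mol in electronic energy above the reactant at its lowest located minimum at B3LYP-D3(BJ)/def2-TZVP//B3LYP-D3(BJ)/def2-SVP in the gas phase. Its two sides come with a -20.9 kcal/mol reaction energy in electronic energy between the separate, relaxed molecules of the two sides at B3LYP-D3(BJ)/def2-TZVP//B3LYP-D3(BJ)/def2-SVP in the gas phase. I write the shift down. In electronic energy in the gas phase, the change from B3LYP-D3(BJ)/def2-SVP to B3LYP-D3(BJ)/def2-TZVP//B3LYP-D3(BJ)/def2-SVP lowers the barrier, counted from the reactant at its lowest located minimum, by 2.8 kcal/mol.

I return to the small basis set and change to the other functional. Here I read a barrier of 42.2 kcal/mol in electronic energy above the reactant at its lowest located minimum at ωB97X-D/def2-SVP//B3LYP-D3(BJ)/def2-SVP in the gas phase. The two sides carry a -18.8 kcal/mol reaction energy in electronic energy between the separate, relaxed molecules of the two sides at ωB97X-D/def2-SVP//B3LYP-D3(BJ)/def2-SVP in the gas phase. One shift remains for me to state. In electronic energy in the gas phase, the change from B3LYP-D3(BJ)/def2-SVP to ωB97X-D/def2-SVP//B3LYP-D3(BJ)/def2-SVP moves the barrier, counted from the reactant at its lowest located minimum, by 0.1 kcal/mol, which counts as about the same.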